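How far does the barrier of a step like this shift between two kinds of calculation, and what do I allow for on the next one?

Good question; begin with the groups around the reacting atoms, which can be read straight from the reaction as drawn: `C#[C:8]/[N+:5]([C-:4]=C)=[C:7](/C)O>>C#[C:8][C:4](=C)/[N:5]=[C:7](\C)O`. The class of this step gathers steps that start from one molecule, drawn from a public data set and recomputed alike, in each of which, as here, a carbon-carbon bond forms and a carbon-nitrogen bond breaks. Membership goes by the changing bonds and by which of them share an atom, not by what else the molecule bears; the largest member has 10 non-hydrogen atoms.

The reactant is an open-chain molecule built around N5, which carries a formal plus charge and has three neighbours. The first, C8, is the inner carbon of an ethynyl group and hangs on N5 by a single bond. The second, C4, carries the formal minus charge, bears no hydrogen and holds a double bond to a methylene end. The third, C7, is joined to N5 by a double bond and bears a methyl group and a hydroxyl group. C4 and C8 share N5 as their neighbour, and that is where the change happens. In this one step, N5-C8 breaks and C4-C8 forms, which carries the ethynyl group from N5 over to C4. The product has no formal charges: C4 now bears the ethynyl group, the methylene end and N5, and N5 now has two neighbours, C4 and C7.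

Counted from the minimum at the reactant end of the path: electronic energies, gas phase, geometries from B3LYP-D3(BJ)/def2-SVP throughout. 24.1 kcal/mol at B3LYP-D3(BJ)/def2-SVP, 29.8 kcal/mol at ωB97M-V/def2-TZVP: this step's barrier moves by +5.7 kcal/mol between the two. Over 155 steps of the class, computed alike, that change has a median of +0.3 kcal/mol; its middle eight tenths run from -5.1 kcal/mol to +6.3 kcal/mol: this step lies inside that span. A small median move, +0.3 kcal/mol: the allowance is what to mind; for a next step computed alike expect the barrier at ωB97M-V/def2-TZVP within 6.0 kcal/mol of its barrier at B3LYP-D3(BJ)/def2-SVP plus the class's median: in the class itself that held for eight of ten or more of the steps. Left as it stands, this step's 24.1 kcal/mol at B3LYP-D3(BJ)/def2-SVP lies 5.7 kcal/mol from its barrier at ωB97M-V/def2-TZVP; the class's median added gives a sum of 24.4 kcal/mol, 5.4 kcal/mol away: within the allowance. This step belongs to the 155 steps counted.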